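Problem. The step `C=[N:9][C@@H:1](N)[C@H:8](N)[O:2]C>>C=[N:9][C@H:8](N)[C@@H:1](N)[O:2]C` exchanges two groups between neighbouring carbon atoms within one molecule. How high is the barrier, and what are the four distances C1-N9, C8-O2, C1-O2 and C8-N9 at the transition state? The convention of the answer: unless something else is named, an energy here is an electronic energy at B3LYP-D3/TZVP in the gas phase, and a barrier is counted from the reactant as the data set optimised it on its own. The energies are the RGD1 data set's own, at B3LYP-D3/TZVP; the set assigned the saddle point to this reaction with a trained classifier and reports no path followed from it at a DFT level; bond orders and charges are ours, at B3LYP-D3(BJ)/def2-SVP on the data set's geometries. The data set lists this step in the opposite direction: the side told here as the reactant is the one that it lists as the product, and the barrier told here is counted from the data set's own energies of the saddle point and of that side.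

Solution. The drawn structures are read before any number is asked for. In the reactant `C=[N:9][C@@H:1](N)[C@H:8](N)[O:2]C` the imine nitrogen N9 is bonded to C1, and the methoxy oxygen O2 is bonded to C8. C1 and C8 are bonded to each other, and each of them carries an amino group and a hydrogen. In the product `C=[N:9][C@H:8](N)[C@@H:1](N)[O:2]C` the two groups have changed places. C1-N9 breaks and C8-O2 breaks. C1-O2 forms and C8-N9 forms. The carbon-carbon bond between the two centres is drawn single on both sides. The reacting atoms C1, O2, C8 and N9 make up a ring of four atoms at the saddle point. The atoms are joined in the same manner on both sides of the arrow, so the question of the energy balance comes up at once. The calculation gives a reaction energy of 0.0 kcal/mol in electronic energy at B3LYP-D3/TZVP in the gas phase (between the molecules of the two sides, each as the data set optimised it on its own).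

The next question is the height of the saddle point. The forecaster pictured a transition state in which both migrating atoms would bridge the two carbons at once. It reasoned that such a four-centre arrangement should suffer from poor orbital overlap, and that it should place positive character on the two carbons. The forecaster argued that the lone pairs of the two amino groups could stabilise this positive character, which should bring the barrier down. It thought that the lone pairs on the imine nitrogen and on the methoxy oxygen could take part in the bridging as well. On balance the forecaster expected a barrier above ordinary pericyclic values but below that of an unassisted exchange of this kind.

For this case the calculation gives a barrier in electronic energy at B3LYP-D3/TZVP in the gas phase (above the reactant as the data set optimised it on its own) that comes to 71.9 kcal/mol. On the barrier: the blind forecast of 48.0 kcal/mol for the barrier in electronic energy at B3LYP-D3/TZVP in the gas phase (above the reactant as the data set optimised it on its own) came out 23.9 kcal/mol too low. The way back is described by a reverse barrier of 71.9 kcal/mol in electronic energy at B3LYP-D3/TZVP in the gas phase (above the product as the data set optimised it on its own).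

The geometry of the four-membered ring remains. The forecaster expected both forming bonds to be long and only partly made at the transition state. It reasoned that the oxygen should sit closer to its new carbon than the nitrogen to its own, since to the forecaster oxygen was the smaller atom and the harder donor.

The saddle point of the calculation shows 2.28 Å for C1-N9 and 2.14 Å for C8-O2 and 2.16 Å for C1-O2 and 2.32 Å for C8-N9 at the transition state. On the forming bond to oxygen: the forecast of 2.05 Å for C1-O2 came out 0.11 Å too short, which counts as a hit. On the forming bond to nitrogen: the forecast of 2.12 Å for C8-N9 came out 0.20 Å too short. The two bonds to oxygen can be set side by side: C8-O2 at the transition state, 2.14 Å, and C1-O2, 2.16 Å, are about the same.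

How far has each bond changed in this one picture? A definition is needed here: by bond order is meant the Wiberg bond order in the IAO basis, by charge the IAO charge, at B3LYP-D3(BJ)/def2-SVP on the data set's geometries. For the two breaking bonds, C1-N9 has made 80% of its change in bond order at the transition state, and C8-O2 has made 80% of its change in bond order. For the two forming bonds, C1-O2 has made 21% of its change in bond order, and C8-N9 has made 22% of its change in bond order. Within each pair the bond orders can be compared: the bond order of C1-N9 at the transition state, 0.20, and that of C8-O2, 0.22, are about the same, and the bond order of C1-O2 at the transition state, 0.22, and that of C8-N9, 0.23, are about the same. Over the whole ring, on average the four forming and breaking bonds stand at 51% of their change in bond order at the transition state, and this is a central transition state.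

The last question is where the charge sits in the ring. The two carbons carry a charge of 0.14 e on C1 at the transition state and a charge of 0.12 e on C8. The two migrating atoms carry a charge of -0.60 e on O2 and a charge of -0.41 e on N9.

In short: a barrier of 71.9 kcal/mol in electronic energy at B3LYP-D3/TZVP in the gas phase (above the reactant as the data set optimised it on its own); C1-N9 at 2.28 Å and C8-O2 at 2.14 Å and C1-O2 at 2.16 Å and C8-N9 at 2.32 Å at the transition state.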